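`COC(=O)C[C:2](=O)[C:7]1(C)[CH:3]=[CH:6][CH:4]=[CH:8]1`

C2-C3 has to form. C2-C7 has to break. I hold on to those two bonds and write the step out: `COC(=O)C[C:2](=O)[C:7]1(C)[CH:3]=[CH:6][CH:4]=[CH:8]1>>COC(=O)C[C:2](=O)[C@@H:3]1[C:7](C)=[CH:8][CH:4]=[CH:6]1`.

Now I read the left side. The ring has five carbons. C7 is the ring atom that bears the methyl group and C2, and it carries no hydrogen. C2 is a ketone carbon. A methylene links C2 to the ester group. Around the ring the atoms run C7, C3, C6, C4, C8, and back to C7. C3-C6 and C4-C8 are drawn double on this side.

Now the right side. C3 holds C2 and its own hydrogen. C7 keeps the methyl group and no longer holds C2. The acyl group has moved from C7 to its ring neighbour C3. The ring bonds change in the drawing too. C3-C6 drops to a single bond. C4-C8 drops to a single bond. C7-C8 rises to a double bond. C6-C4 rises to a double bond. C6, C4 and C8 each carry one hydrogen on both sides. The ester group and the methylene take no part in the drawn bond changes.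

The step drawn here, read from left to right, is a [1,5]-sigmatropic shift of an acyl group around a cyclopentadiene ring.

I commit to that reading of the drawing and move on to the numbers. My terms need fixing now. Here the level is B3LYP-D3(BJ)/def2-SVP in the gas phase, energies are told in electronic energy and a barrier is measured from the minimum at the reactant end of the path, save where something else is named. Also, bond orders are Wiberg bond orders in the IAO basis.

I go to the path and watch C2 against its two ring partners, C3 and C7. 23% of the way along the stretch of the path in which the bonds change, the electronic energy at B3LYP-D3(BJ)/def2-SVP in the gas phase lies 10.3 kcal/mol above the minimum at the reactant end of the path; C2-C3 measures 2.19 Å (bond order 0.09), C2-C7 measures 1.61 Å (0.83).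

Where does the transition state lie? The transition state is reached at 53% of the stretch of the path in which the bonds change.

How does it rank by the bond changes? Judged by how far the bond changes have come at the transition state, 49% on average (under 40% early, over 60% late), the transition state is central; the per cent of the stretch says where it lies on the way, which is another measure.

How high is it? The climb comes out as a 23.2 kcal/mol barrier at B3LYP-D3(BJ)/def2-SVP in the gas phase, in electronic energy, above the minimum at the reactant end of the path. Beside it stands a 27.0 kcal/mol barrier at ωB97M-V/def2-TZVP//B3LYP-D3(BJ)/def2-SVP in the gas phase, in electronic energy, above the minimum at the reactant end of the path.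

The path has a single stage.

I turn to C2 once more, with C3 and C7 as the atoms to watch. 98% of the way along the stretch of the path in which the bonds change, the electronic energy at B3LYP-D3(BJ)/def2-SVP in the gas phase lies 2.6 kcal/mol above the minimum at the reactant end of the path; C2-C3 measures 1.57 Å (bond order 0.88), C2-C7 measures 2.28 Å (0.06). At 98% of that stretch the path is not yet at its end: the energy there lies 6.8 kcal/mol above the minimum at the product end of the path. The step comes out with a reaction energy of -4.2 kcal/mol at B3LYP-D3(BJ)/def2-SVP in the gas phase, in electronic energy, between the minima at the two ends of the path.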